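`[CH:7]#[N+:6][O-:2].CCN(C)[C:9]#[N:3]>>CCN(C)[c:9]1[o:2][n:6][cH:7][n:3]1`

`Br[C:7]#[N+:6][O-:2].CCN(C)[C:9]#[N:3]>>CCN(C)[c:9]1[o:2][n:6][c:7](Br)[n:3]1`

One class holds both reactions shown: taken from left to right as drawn, either one is a 1,3-dipolar cycloaddition of a nitrile oxide to a cyano group.

The same molecule stands on the left-hand side of both reactions: `CCN(C)[C:9]#[N:3]`, whose cyano group, C9 and N3, is bonded through C9 to a nitrogen that carries an ethyl and a methyl group. Its partner on that side is a nitrile oxide with the chain C7, N6, O2: `[CH:7]#[N+:6][O-:2]` in the hydrogen member, `Br[C:7]#[N+:6][O-:2]` in the bromo member. The right-hand side of each reaction holds one molecule with a five-membered ring of O2, N6, C7, N3 and C9: `CCN(C)[c:9]1[o:2][n:6][cH:7][n:3]1` in the hydrogen member, `CCN(C)[c:9]1[o:2][n:6][c:7](Br)[n:3]1` in the bromo member. That ring has two bonds absent from the left-hand side, C7-N3 and O2-C9, the same two in both reactions. No bond breaks in the drawing: the triple bonds between C7 and N6 and between N3 and C9 on the left-hand side appear as ring bonds on the right. The one group that is changed stands on C7: a hydrogen atom in the hydrogen member, a bromine atom in the bromo member. On each side it sits directly on C7, an atom whose bonds change, and on the right-hand side C7 is the ring carbon between N6 and N3.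

Right-hand side less left-hand side, taken between the separate, relaxed molecules of the two sides: that is either member's reaction energy; the same structures, optimised at B3LYP-D3(BJ)/def2-SVP, are used for both kinds of energy, and the harmonic frequencies come from that level; which member has the lower, that is the more negative, reaction energy is said only for differences above 1.0 kcal/mol; what is compared throughout is the reaction energy at B3LYP-D3(BJ)/def2-SVP in the gas phase; free energy is meant at 298.15 K, with each molecule as an ideal gas at 1 atm; both reactions join two molecules into one; the entropy lost with the free motion of two molecules enters only the free energy, with a plus sign.

In electronic energy the hydrogen member shows a reaction energy of -64.7 kcal/mol, the bromo member one of -70.6 kcal/mol: a difference of 5.9 kcal/mol, and the bromo member lies lower.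

The hydrogen member has a reaction energy of -47.1 kcal/mol in free energy, the bromo member one of -53.2 kcal/mol; the two differ by 6.1 kcal/mol, with the bromo member the lower.

The bromo member's reaction energy less the hydrogen member's equals the energy of an exchange on paper, in which the bromo member's reaction runs forwards and the hydrogen member's backwards.

The hydrogen member's reaction energy shifts by +17.6 kcal/mol between electronic energy and free energy; the bromo member's shifts by +17.4 kcal/mol; the difference reads -5.9 kcal/mol in electronic energy and -6.1 kcal/mol in free energy and so changes by 0.2 kcal/mol.

From 45 reactions of this class 60 pairs were formed and counted: one reaction energy shifts by 17.7 kcal/mol and a pair's difference by 0.5 kcal/mol (median sizes); in eight pairs out of ten the difference changes by 1.3 kcal/mol at most; of 39 pairs with a lower member in electronic energy, that member is still the lower in free energy in 31, the other one in none, and the call is too close in 8; this pair is one of the pairs counted for the class.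

Looking ahead to the next pair of this class, the difference in electronic energy serves as the estimate in free energy, to within 1.3 kcal/mol eight times out of ten; the lower member stays the lower in 31 of 39 pairs that can be ranked; one reaction energy alone shifts by 17.7 kcal/mol in the median, at least double the 0.5 kcal/mol of a difference; agreement between the two settings is counted; the accuracy of the harmonic treatment is a separate matter.

Held against that rule, this pair's difference changes by 0.2 kcal/mol, within the rule's 1.3 kcal/mol; the bromo member stays the lower member, in electronic energy and in free energy.

How often such an estimate holds was counted on some computed cases of the class; for further cases it may hold less often.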